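Notes to self on one pair: `CC/[CH:3]=[N+:5](/C)[O-:1].C[CH:4]=[CH2:2]>>CC[C@@H:3]1[N:5](C)[O:1][C@@H:4](C)[CH2:2]1` is the methyl member, `CC/[CH:3]=[N+:5](/C)[O-:1].O=[N+]([O-])[CH:4]=[CH2:2]>>CC[C@H:3]1[N:5](C)[O:1][C@H:4]([N+](=O)[O-])[CH2:2]1` is the nitro member. One class holds both reactions shown: taken from left to right as drawn, either one is a 1,3-dipolar cycloaddition of a nitrone to an alkene.

One change separates the two: the group on C4 is methyl in the methyl member and nitro in the nitro member. On the left-hand side of each stand two separate molecules. One is the nitrone, with C3 double-bonded to N5, O1 singly bonded to N5, a formal plus charge on N5 and a formal minus charge on O1. The other is the alkene, with its methylene end C2 double-bonded to C4. On the right-hand side stands one molecule, a five-membered ring running C3, N5, O1, C4, C2. For both members, two bonds are new: C3-C2 forms and O1-C4 forms. C3-N5 drops to a single bond, and C2-C4 drops to a single bond. The formal charges on N5 and O1 are gone, and C3 and C4 are stereocentres on the right-hand side. The changed group sits directly on C4, an atom whose bonds change. On the left-hand side C4 is a carbon of the double bond; on the right-hand side it is the ring carbon bonded to O1 and C2.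

For both members the reaction energy is taken between the separate, relaxed molecules of the two sides, right-hand side less left-hand side; the four reaction energies are electronic energies, computed for the gas phase; lower means more negative or less positive, and a lower member is named only where the two differ by more than 1.0 kcal/mol; reactants and products keep the structures optimised at B3LYP-D3(BJ)/def2-SVP, at whichever level their energy is computed. The reaction energies at B3LYP-D3(BJ)/def2-SVP are -30.6 kcal/mol (the methyl member) and -34.7 kcal/mol (the nitro member); the nitro member's reaction energy is the lower of the two, by 4.1 kcal/mol. At B3LYP-D3(BJ)/def2-TZVP, -24.2 kcal/mol is computed as the reaction energy of the methyl member, -27.2 kcal/mol as that of the nitro member: the nitro member is lower in reaction energy by 3.0 kcal/mol. The difference, the nitro member's reaction energy less the methyl member's, is what a formal exchange would cost or give: the nitro member's reaction forwards together with the methyl member's backwards. From B3LYP-D3(BJ)/def2-SVP to B3LYP-D3(BJ)/def2-TZVP, +6.4 kcal/mol is the shift of the methyl member's reaction energy and +7.5 kcal/mol that of the nitro member's; with its sign, the difference is -4.1 kcal/mol before and -3.0 kcal/mol after the change, 1.1 kcal/mol apart. For 542 counted pairs from 654 reactions of the class, by size, reaction energies shift by 7.4 kcal/mol in the median and differences change by 0.6 kcal/mol; eight in ten differences change by no more than 1.2 kcal/mol; ranking is possible at B3LYP-D3(BJ)/def2-SVP for 389 pairs: at B3LYP-D3(BJ)/def2-TZVP the ranking comes out the same in 358, opposite in none, too close to call in 31; the pairs counted for the class include this pair. Looking ahead to the next pair of this class, the difference at B3LYP-D3(BJ)/def2-TZVP can be put equal to the one at B3LYP-D3(BJ)/def2-SVP, a rule that is off by 1.2 kcal/mol or less eight times out of ten; of the 389 ranked pairs the ranking survives in 358; single reaction energies are shifted at least twice as much, 7.4 kcal/mol against 0.6 kcal/mol in the median; the 1.2 kcal/mol reflects how the differences scatter, not how accurate either level is. In this pair the difference changes by 1.1 kcal/mol, within the rule's 1.2 kcal/mol; at B3LYP-D3(BJ)/def2-SVP as at B3LYP-D3(BJ)/def2-TZVP, the lower reaction energy belongs to the nitro member.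

How often such an estimate holds was counted on some computed cases of the class; for further cases it may hold less often.

B3LYP-D3(BJ)/def2-TZVP puts the reaction energies too high: on the same geometries ωB97M-V/def2-TZVP gives -34.7 kcal/mol for the methyl member and -37.8 kcal/mol for the nitro member.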